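Let us read the drawn structures before anything else. The reactant is `C[CH2:5][C@@H:7]1C[C-:1](O)[O+:9]=[N:8]1`, a ring of five atoms. C7 carries an ethyl group, and C5 is the methylene carbon of that ethyl group. Going round the ring from C7 you meet an unlabelled methylene carbon, then C1, then O9, then N8, which is joined back to C7. C1 bears a hydroxyl group and a formal negative charge; its neighbour O9 bears a formal positive charge and is drawn with a double bond to N8. The product is `C[CH2:5][C:1]1(O)C[CH:7]=[N:8][O:9]1`. What has happened to the ethyl group? It now sits on C1, next to the hydroxyl group, and C7 has kept a single hydrogen. The ring is still a ring of five atoms, and the formal charges are gone.

Which bonds must change for that? C1-C5 forms. C5-C7 breaks. C7-N8 rises to a double bond in the drawing, and N8-O9 drops to a single bond. The reacting atoms form a ring of four atoms at the transition state. Notice that C1 and C7 are separated by the unlabelled methylene carbon, so the ethyl group crosses from one ring carbon to the next but one.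

That leaves you with questions the drawing leaves open. How high is the barrier for moving a carbon group in this way? Where on the path does the transition state lie? And where do C5, C1 and C7 stand at the two ends of the stretch in which the bonds change?

Two conventions are needed for the walk: bond orders are Wiberg bond orders in the IAO basis, and unless something else is named, an energy here is an electronic energy at B3LYP-D3(BJ)/def2-SVP in the gas phase, and a barrier is counted from the minimum at the reactant end of the path.

Begin at the reactant end, and keep your eye on the distances from C5 to its old partner C7 and to its new partner C1. In the calculation, 2% into the stretch of the path in which the bonds change, the electronic energy at B3LYP-D3(BJ)/def2-SVP in the gas phase stands at 15.2 kcal/mol above the minimum at the reactant end of the path; C1-C5 is 2.61 Å long (bond order 0.03), C5-C7 is 1.68 Å long (0.89).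

Now look for the top of the path. Where is it? The computed path shows that the transition state lies at 36% of the stretch of the path in which the bonds change. How does that compare with the progress of the bonds themselves? Here judged by how far the bond changes have come, the transition state is central. For the two bonds to C5 taken one at a time, C5-C7 reaches half of its change at 35% of the stretch of the path in which the bonds change, and C1-C5 reaches half of its change at 51% of that stretch. Is there any resting place on the way? As the profile goes, the path has a single stage.

How high is the top? The path's own answer is a 30.9 kcal/mol barrier in electronic energy above the minimum at the reactant end of the path at B3LYP-D3(BJ)/def2-SVP in the gas phase. A second calculation on the same geometries gives a 32.3 kcal/mol barrier in electronic energy above the minimum at the reactant end of the path at ωB97M-V/def2-TZVP//B3LYP-D3(BJ)/def2-SVP in the gas phase.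

Finally go to the product end, and look once again at the same two distances from C5 and at the energy. There, 100% into the stretch of the path in which the bonds change, the electronic energy at B3LYP-D3(BJ)/def2-SVP in the gas phase stands at 20.0 kcal/mol below the minimum at the reactant end of the path; C1-C5 is 1.73 Å long (bond order 0.89), C5-C7 is 2.61 Å long (0.01).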